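A: The bonds to make and break stand in `O=[C:3]=[C:8](Cl)/[CH:1]=[CH:2]\[CH:5]=[CH2:9]>>O=[C:3]1[CH2:9][CH:5]=[CH:2][CH:1]=[C:8]1Cl`: C3-C9 forms, and no bond breaks outright.

B: And the rest of the chain?

A: C3-C8 drops to a single bond, C1-C2 drops to a single bond and C5-C9 drops to a single bond. C8-C1 rises to a double bond, and C2-C5 rises to a double bond. The chlorine stays on C8, the oxygen stays on C3, and C9 ends as a ring methylene next to C3.

B: So the open chain closes on itself, with its methylene end joined to the central carbon of the ketene. What do we call the step?

A: As drawn, from left to right, this step is a six-electron ring closure of a dienylketene to a cyclohexa-2,4-dienone.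

B: Then the open questions. How high is the saddle point, from where is that height counted, and how far does the figure move with the level and with the medium?

A: Throughout, energies are given in electronic energy at ωB97M-V/def2-TZVP//B3LYP-D3(BJ)/def2-SVP in the gas phase, unless something else is named, and a barrier is counted from the reactant at its lowest located minimum.

B: How high, then?

A: The climb to the saddle point comes out as a 9.3 kcal/mol barrier in electronic energy above the reactant at its lowest located minimum at ωB97M-V/def2-TZVP//B3LYP-D3(BJ)/def2-SVP in the gas phase.

B: The path also has a minimum at its reactant end. What does a count from there give?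

A: From that minimum the calculation finds a 6.3 kcal/mol barrier in electronic energy above the minimum at the reactant end of the path at ωB97M-V/def2-TZVP//B3LYP-D3(BJ)/def2-SVP in the gas phase.

B: Now keep the geometries and change the level. What does each one give?

A: With the saddle point and the minima on both sides kept as optimised at B3LYP-D3(BJ)/def2-SVP, the barrier in electronic energy above the reactant at its lowest located minimum in the gas phase comes to 6.9 kcal/mol at B3LYP-D3(BJ)/def2-SVP, 8.3 kcal/mol at M06-2X/6-31G(d), 9.7 kcal/mol at ωB97X-D/6-311+G(d,p), 10.0 kcal/mol at ωB97X-D/def2-TZVP and 9.3 kcal/mol at ωB97M-V/def2-TZVP.

B: And each shift against the geometry's own level?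

A: Take them one at a time. Going from B3LYP-D3(BJ)/def2-SVP to M06-2X/6-31G(d)//B3LYP-D3(BJ)/def2-SVP, in electronic energy in the gas phase, raises the barrier, counted from the reactant at its lowest located minimum, by 1.5 kcal/mol.

B: The next functional?

A: Going from B3LYP-D3(BJ)/def2-SVP to ωB97X-D/6-311+G(d,p)//B3LYP-D3(BJ)/def2-SVP, in electronic energy in the gas phase, raises the barrier, counted from the reactant at its lowest located minimum, by 2.8 kcal/mol.

B: And that functional with the other basis set?

A: Going from B3LYP-D3(BJ)/def2-SVP to ωB97X-D/def2-TZVP//B3LYP-D3(BJ)/def2-SVP, in electronic energy in the gas phase, raises the barrier, counted from the reactant at its lowest located minimum, by 3.2 kcal/mol.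

B: What remains is the medium: two solvents, each in two continuum models.

A: Going from the gas phase to a conductor-like polarizable continuum model of acetonitrile at B3LYP-D3(BJ)/def2-SVP, in electronic energy, moves the barrier, counted from the reactant at its lowest located minimum, by 0.7 kcal/mol, which counts as about the same. Turning to the other model of that solvent, going from the gas phase to the SMD (solvation model based on density) continuum model of acetonitrile at B3LYP-D3(BJ)/def2-SVP, in electronic energy, lowers the barrier, counted from the reactant at its lowest located minimum, by 1.4 kcal/mol.

B: And the second solvent?

A: Going from the gas phase to a conductor-like polarizable continuum model of toluene at B3LYP-D3(BJ)/def2-SVP, in electronic energy, moves the barrier, counted from the reactant at its lowest located minimum, by 0.4 kcal/mol, which counts as about the same. Turning to its other model, going from the gas phase to the SMD (solvation model based on density) continuum model of toluene at B3LYP-D3(BJ)/def2-SVP, in electronic energy, moves the barrier, counted from the reactant at its lowest located minimum, by 1.0 kcal/mol, which counts as about the same.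

B: Where does the step lead?

A: The step shows a reaction energy of -36.8 kcal/mol in electronic energy between the minima at the two ends of the path at B3LYP-D3(BJ)/def2-SVP in the gas phase. It has a reaction energy of -37.3 kcal/mol in electronic energy between the minima at the two ends of the path at ωB97M-V/def2-TZVP//B3LYP-D3(BJ)/def2-SVP in the gas phase.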